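The trifluoroacetyl member is `C[C:7](C)(C(=O)C(F)(F)F)[C:2](=O)[N:1]=[N+:3]=[N-:4]>>C[C:7](C)(C(=O)C(F)(F)F)[N:1]=[C:2]=O.[N:3]#[N:4]`, and the methoxy member is `CO[C:7](C)(C)[C:2](=O)[N:1]=[N+:3]=[N-:4]>>CO[C:7](C)(C)[N:1]=[C:2]=O.[N:3]#[N:4]`.

One class holds both reactions shown: taken from left to right as drawn, either one is a Curtius rearrangement.

Same in both: C7 is a carbon with two methyl groups, and it is bonded to C2, a carbonyl carbon whose other neighbour is the azide chain N1, N3, N4. The left-hand side of each reaction is that single azide. The right-hand side is two separate molecules: an isocyanate, in which N1 is bonded to C7, and dinitrogen, made of N3 and N4. Bond changes, the same for both members: C7-N1 forms, C7-C2 breaks, N1-N3 breaks. C2-N1, drawn single on the left, rises to a double bond in the isocyanate. N3-N4, drawn double on the left, is a triple bond in dinitrogen. One group differs between the members, and it stands on C7. In the trifluoroacetyl member it is the trifluoroacetyl group, bonded to C7 through its ketone carbon, which bears the trifluoromethyl group. In the methoxy member it is the methoxy group, bonded to C7 through its oxygen. On each side of both reactions the group is bonded directly to C7, an atom whose bonds change.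

A reaction energy is, for both members, the difference between the separate, relaxed molecules of the two sides, left-hand side subtracted from right-hand side; the four reaction energies are electronic energies, computed at B3LYP-D3(BJ)/def2-SVP; in the solvent model no structure is relaxed again: reactants and products stand as optimised in the gas phase; lower means further towards the negative; at 1.0 kcal/mol or less apart, two reaction energies are too close to call.

The trifluoroacetyl member's reaction energy in the gas phase amounts to -44.2 kcal/mol, the methoxy member's to -50.0 kcal/mol; the difference comes to 5.8 kcal/mol, and the lower value belongs to the methoxy member.

In a conductor-like polarizable continuum model of toluene, -44.2 kcal/mol is computed as the reaction energy of the trifluoroacetyl member, -49.3 kcal/mol as that of the methoxy member: the methoxy member is lower in reaction energy by 5.1 kcal/mol.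

Run the methoxy member's reaction forwards and the trifluoroacetyl member's backwards, on paper: the energy of that exchange is the methoxy member's reaction energy less the trifluoroacetyl member's.

From the gas phase to the conductor-like model of toluene, 0.0 kcal/mol is the shift of the trifluoroacetyl member's reaction energy and +0.7 kcal/mol that of the methoxy member's; with its sign, the difference is -5.8 kcal/mol before and -5.1 kcal/mol after the change, 0.7 kcal/mol apart.

Within the class (297 counted pairs from 203 reactions), the median shift of a reaction energy is 0.3 kcal/mol in size, the median change of a difference 0.2 kcal/mol; eight in ten differences change by 0.5 kcal/mol or less; for the 148 pairs that can be ranked in the gas phase, the ranking in the conductor-like model of toluene is the same in 139, reversed in none and too close to call in 9; that count includes this pair.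

Looking ahead to the next pair of this class, estimate the difference in the conductor-like model of toluene by the one in the gas phase; eight times out of ten the two lie within 0.5 kcal/mol; the lower member stays the lower in 139 of 148 pairs that can be ranked; one reaction energy alone shifts by 0.3 kcal/mol in the median, more than the 0.2 kcal/mol of a difference but short of double; agreement between the two settings is counted; the accuracy of the continuum model is a separate matter.

Carried over unchanged, this pair's difference would be off by 0.7 kcal/mol, outside the 0.5 kcal/mol allowed; and the methoxy member keeps the lower reaction energy from the gas phase to the conductor-like model of toluene.

How often such an estimate holds was counted on some computed cases of the class; for further cases it may hold less often.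

For steps of this kind the more reliable ωB97M-V/def2-TZVP puts the gas-phase reaction energy about 9 kcal/mol lower than B3LYP-D3(BJ)/def2-SVP does.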